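The bonds to be made and broken stand in this step: `C[CH:4](C)[CH2:9][NH:3][CH2:1]N>>N/[CH:1]=[NH+:3]/[CH2-:9].C[CH2:4]C`. C4-H1 is the one new bond, while C4-C9 and C1-H1 break. Reading the drawing atom by atom, as with any scheme, I start on the left. In the starting material `C[CH:4](C)[CH2:9][NH:3][CH2:1]N`, C4 carries two methyl groups and is joined to C9, C9 is joined to N3, and N3 is joined to C1, which carries an amino group and H1. So H1 leaves C1 and ends up on C4, and C4 departs with its two methyl groups as propane, `CCC`. What stays behind is `[CH2-:9]/[NH+:3]=[CH:1]/N`. In it C1-N3 rises to a double bond, and the drawing puts a formal plus charge on N3 and a formal minus charge on C9.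

At the saddle point the reacting atoms C1, N3, C9, C4 and H1 form a ring of five atoms. That saddle point and the minima on both sides were optimised at B3LYP-D3(BJ)/def2-SVP; M06-2X/def2-TZVP and ωB97M-V/def2-TZVP are single points on those same geometries. When I read a barrier in a paper, I look for the level beside it. What does a change of level do to the number for this one saddle point? How high is the barrier at each of the three levels? And what reaction energy comes out between the two ends of the path?

One convention covers what comes next: barriers are counted from the minimum at the reactant end of the path; unless something else is named they are given in electronic energy, in the gas phase, at B3LYP-D3(BJ)/def2-SVP. Start with the change of level, taking the two single-point levels in turn. Going from B3LYP-D3(BJ)/def2-SVP to M06-2X/def2-TZVP//B3LYP-D3(BJ)/def2-SVP, in electronic energy in the gas phase, raises the barrier, counted from the minimum at the reactant end of the path, by 8.2 kcal/mol. Next in line, going from B3LYP-D3(BJ)/def2-SVP to ωB97M-V/def2-TZVP//B3LYP-D3(BJ)/def2-SVP, in electronic energy in the gas phase, raises the barrier, counted from the minimum at the reactant end of the path, by 8.8 kcal/mol.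

Now for the barriers themselves, level by level: the barrier in electronic energy above the minimum at the reactant end of the path in the gas phase, always with the saddle point and the minima on both sides as optimised at B3LYP-D3(BJ)/def2-SVP, comes to 79.5 kcal/mol at B3LYP-D3(BJ)/def2-SVP, 87.7 kcal/mol at M06-2X/def2-TZVP and 88.3 kcal/mol at ωB97M-V/def2-TZVP.

The last question concerns the two ends of the path. The geometry's own level gives a reaction energy in electronic energy between the minima at the two ends of the path at B3LYP-D3(BJ)/def2-SVP in the gas phase that comes to 46.0 kcal/mol. Next stands a reaction energy in electronic energy between the minima at the two ends of the path at M06-2X/def2-TZVP//B3LYP-D3(BJ)/def2-SVP in the gas phase that comes to 50.8 kcal/mol. Then comes a reaction energy in electronic energy between the minima at the two ends of the path at ωB97M-V/def2-TZVP//B3LYP-D3(BJ)/def2-SVP in the gas phase that comes to 52.6 kcal/mol.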